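In the reaction as drawn, `C[C:3]#[N+:1][S-:9].C/[CH:7]=[N:2]/c1ccc(Cl)cc1>>C[C:3]1=[N:1][S:9][C@H:7](C)[N:2]1c1ccc(Cl)cc1`, a methyl group sits on C3, another methyl group and one hydrogen sit on C7, and N2 carries a para-chlorophenyl group.

The step drawn here, read from left to right, is a 1,3-dipolar cycloaddition of a nitrile sulfide to an imine.

The nitrile sulfide `C[C:3]#[N+:1][S-:9]` has C3 triply bonded to N1 and N1 bonded to S9, with a formal positive charge on N1 and a formal negative charge on S9. The imine `C/[CH:7]=[N:2]/c1ccc(Cl)cc1` is an uncharged molecule with a double bond between N2 and C7. The product `CC1=NS[C@H](C)N1c1ccc(Cl)cc1` is a neutral molecule with a five-membered ring that holds two carbons, two nitrogens and one sulfur.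

Two bonds are new on the product side: C3-N2 forms, joining the nitrile carbon to the imine nitrogen, and S9-C7 forms, joining the sulfur to the imine carbon. No connection between two atoms is gone. C3-N1, triple on the reactant side, stands as a double bond in the product, and N2-C7 drops to a single bond. The formal charges on N1 and S9 are absent from the product. C7, bonded to S9, N2, its methyl group and its hydrogen, is a stereocentre, drawn with one configuration.

By reaction energy is meant the difference between the separate, relaxed molecules of the two sides; electronic energies in the gas phase are used throughout; both levels are run on one set of geometries, from B3LYP-D3(BJ)/def2-SVP. At B3LYP-D3(BJ)/def2-SVP this step's reaction energy is -39.0 kcal/mol; at ωB97M-V/def2-TZVP it is -44.3 kcal/mol, a shift of -5.3 kcal/mol. Over 69 counted steps of this class, the same change of level shifts the reaction energy by -5.4 kcal/mol in the median, by -6.8 kcal/mol to -4.4 kcal/mol in eight of ten; this step, one of those counted, lies inside that span. Given a further step of the class, take 5.4 kcal/mol off the value at B3LYP-D3(BJ)/def2-SVP, and the result estimates its reaction energy at ωB97M-V/def2-TZVP, give or take 1.4 kcal/mol (how far the span above reaches from its median); that margin is on the change of level alone. On this step: -39.0 kcal/mol less 5.4 kcal/mol gives -44.4 kcal/mol; the value computed at ωB97M-V/def2-TZVP is -44.3 kcal/mol; 0.1 kcal/mol apart, inside the margin.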